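The bonds to be made and broken can be read from `CCCS(=O)(=O)[N:1]=[S@@:2](CC)[CH2:8][CH3:4]>>CCCS(=O)(=O)[NH:1][S:2]CC.[CH2:8]=[CH2:4]`: H4-N1 forms, H4-C4 breaks and C8-S2 breaks. In the reactant, the nitrogen N1 carries the propylsulfonyl group and is doubly bonded to the sulfur S2, and S2 carries two ethyl groups. One of these is the reacting group: its carbon C8 is bonded to S2, and the neighbouring carbon C4 bears H4. The other ethyl group stays on S2 from one side of the reaction to the other. As drawn, from left to right, this step is a syn elimination of a sulfilimine over five centres, the nitrogen taking the beta hydrogen, giving an alkene and a sulfenamide. The hydrogen H4 ends on N1, the propylsulfonyl group stays there as well, and the nitrogen and S2 remain joined by a single bond. The two carbons leave as ethene, in which C4-C8 rises to a double bond.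

The saddle point of this step and the minima on both sides were optimised at B3LYP-D3(BJ)/def2-SVP, and those structures serve for every level discussed below. Two matters are open. How high does the saddle point stand above the reactant, and what energy separates the reactant from the two separate products? And how far does each of these numbers differ from one level to another on those structures? Here the level is B3LYP-D3(BJ)/def2-SVP in the gas phase, energies are told in electronic energy and a barrier is measured from the reactant at its lowest located minimum, save where something else is named. For the climb to the saddle point, the calculation has a barrier that comes to 28.3 kcal/mol in electronic energy above the reactant at its lowest located minimum at B3LYP-D3(BJ)/def2-SVP in the gas phase. Between the two sides of the step stands a reaction energy that comes to 5.1 kcal/mol in electronic energy between the separate, relaxed molecules of the two sides at B3LYP-D3(BJ)/def2-SVP in the gas phase.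

Three further levels are now taken in turn on those structures. The first of them yields a barrier that comes to 35.7 kcal/mol in electronic energy above the reactant at its lowest located minimum at M06-2X/def2-TZVP//B3LYP-D3(BJ)/def2-SVP in the gas phase. For the two sides of the step it yields a reaction energy that comes to 7.0 kcal/mol in electronic energy between the separate, relaxed molecules of the two sides at M06-2X/def2-TZVP//B3LYP-D3(BJ)/def2-SVP in the gas phase. Set beside the starting values, from B3LYP-D3(BJ)/def2-SVP to M06-2X/def2-TZVP//B3LYP-D3(BJ)/def2-SVP the barrier, counted from the reactant at its lowest located minimum, rises by 7.4 kcal/mol; both barriers are in electronic energy in the gas phase. The second of the three brings a barrier that comes to 34.9 kcal/mol in electronic energy above the reactant at its lowest located minimum at ωB97X-D/def2-TZVP//B3LYP-D3(BJ)/def2-SVP in the gas phase. Its value for the two sides is a reaction energy that comes to 7.1 kcal/mol in electronic energy between the separate, relaxed molecules of the two sides at ωB97X-D/def2-TZVP//B3LYP-D3(BJ)/def2-SVP in the gas phase. Again against the geometry's own level, from B3LYP-D3(BJ)/def2-SVP to ωB97X-D/def2-TZVP//B3LYP-D3(BJ)/def2-SVP the barrier, counted from the reactant at its lowest located minimum, rises by 6.6 kcal/mol; both barriers are in electronic energy in the gas phase. The third of the three brings a barrier that comes to 36.2 kcal/mol in electronic energy above the reactant at its lowest located minimum at ωB97M-V/def2-TZVP//B3LYP-D3(BJ)/def2-SVP in the gas phase. Its value for the two sides is a reaction energy that comes to 7.4 kcal/mol in electronic energy between the separate, relaxed molecules of the two sides at ωB97M-V/def2-TZVP//B3LYP-D3(BJ)/def2-SVP in the gas phase. The same comparison for this last case reads as follows in the energies of the step: from B3LYP-D3(BJ)/def2-SVP to ωB97M-V/def2-TZVP//B3LYP-D3(BJ)/def2-SVP the barrier, counted from the reactant at its lowest located minimum, rises by 7.9 kcal/mol; both barriers are in electronic energy in the gas phase.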